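On seeing `C[NH:2]/[N:7]=[N:6]\[C:1]#N>>C[NH:2][C:1]#N.[N:6]#[N:7]` the forecaster thought of a four-centre fragmentation. The drawn reactant is an open chain: N2 bears a methyl group and a hydrogen, N2 is joined to N7, a double bond links N7 and N6, and N6 carries the cyano group through C1. N2-C1 forms, while N6-C1 and N2-N7 break. N6 and N7 leave as dinitrogen, and the cyano group ends up on N2.

The forecaster reasoned that the lone pair on N2 would attack the cyano carbon as both single bonds were let go. It argued that the cyano group would in effect migrate across the nitrogen chain. The forecaster judged dinitrogen to be the exceptionally stable molecule that would drive the process.

The forecaster reasoned about the barrier from two sides. It argued that the lone pair and the sigma framework would do the work, and that orbital-symmetry objections to a shift of this kind should largely fall away. The forecaster thought that such a path should stay below a true four-electron suprafacial shift. It mistook the chain, which is bent at N7 and N6 with N2 and C1 on the same side, for a nearly linear one, and reasoned that closing a four-membered ring from it should still cost energy. It also argued that having N6-C1 and N2-N7 break with N2-C1 alone forming should weigh on the barrier. The forecaster inferred a number for the barrier from these opposing arguments.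

The forecaster argued that a strongly exothermic process should not have a late transition state. It reasoned that closing the four-membered ring should hold the forming N2-C1 bond long. The forecaster pictured N6-C1 as moderately stretched beyond its single-bond value. The forecaster concluded that the transition state should be central.

The calculation locates a saddle point with a single imaginary frequency of 752i cm-1. Its reacting atoms, N2, C1, N6 and N7, form a ring of four atoms. Consider the bond from the cyano carbon to the chain, N6-C1. The path opens with N6-C1 measuring 1.35 Å at the reactant end of the path, and the saddle point shows N6-C1 measuring 1.54 Å at the transition state. The forecast of 1.70 Å for N6-C1 came out 0.16 Å too long.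

Next is the new bond, N2-C1. The optimised saddle point has N2-C1 measuring 1.66 Å. The forecast of 2.05 Å for N2-C1 came out 0.39 Å too long. The path ends with N2-C1 measuring 1.33 Å at the product end of the path. N6-C1 at the transition state, 1.54 Å, is shorter than N2-C1, 1.66 Å.

Then comes N2-N7, which also breaks. Here the computed path has N2-N7 measuring 1.31 Å at the reactant end of the path and then N2-N7 measuring 1.72 Å at the transition state.

The energies come now. Unless something else is named, an energy here is an electronic energy at ωB97M-V/def2-TZVP on geometries from B3LYP-D3(BJ)/def2-SVP in the gas phase, and a barrier is counted from the minimum at the reactant end of the path. The step comes out with a reaction energy of -67.7 kcal/mol in electronic energy between the minima at the two ends of the path at ωB97M-V/def2-TZVP//B3LYP-D3(BJ)/def2-SVP in the gas phase. The climb to the saddle point is a barrier in electronic energy above the minimum at the reactant end of the path at ωB97M-V/def2-TZVP//B3LYP-D3(BJ)/def2-SVP in the gas phase that comes to 43.9 kcal/mol. The blind forecast of 32.0 kcal/mol for the barrier in electronic energy above the minimum at the reactant end of the path at ωB97M-V/def2-TZVP//B3LYP-D3(BJ)/def2-SVP in the gas phase came out 11.9 kcal/mol too low.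

A separate question is how far the bonds have come at the saddle point. Bond orders are Wiberg bond orders in the IAO basis and charges are IAO charges, at B3LYP-D3(BJ)/def2-SVP. The structure has a bond order of 0.65 for N2-C1 at the transition state, a bond order of 0.80 for N6-C1 and a bond order of 0.73 for N2-N7. The bond order of N2-N7 at the transition state, 0.73, is smaller than that of N6-C1, 0.80. The bond between the two nitrogens that leave has a bond order of 2.11 for N7-N6 at the transition state.

On the atoms, the path has N6 with a charge of -0.19 e at the reactant end of the path and then N6 with a charge of -0.06 e at the transition state. The methylamino nitrogen appears as N2 with a charge of -0.17 e at the reactant end of the path and then N2 with a charge of -0.19 e at the transition state.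

N2-C1 has made 54% of its change in bond order, N6-C1 has made 35% of its change in bond order, and N2-N7 has made 45% of its change in bond order. Along the path N2-C1 and N2-N7 change together, and along the path the bonds change in one stage. The three forming and breaking bonds have made 44% of their change in bond order on average at the transition state. The blind forecast that the transition state would be central holds: the saddle point is central.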